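In `Fc1ccc([C:7]#[N+:1][O-:8])cc1` the carbon C7 of the nitrile oxide carries a fluorophenyl ring, with the fluorine para to C7. N1 links C7 to O8, N1 bears a formal positive charge, and O8 bears a formal negative charge and no substituent. In `C/[CH:9]=[CH:4]/C(F)(F)F` the two alkene carbons differ: C9 bears a methyl group, C4 bears a trifluoromethyl group, and each also carries one hydrogen. The two groups are drawn trans across the double bond.

The two ends of the nitrile oxide can meet the two alkene carbons in two ways, and the discussion concerns these two orientations alone. Path 1 is drawn as `Fc1ccc([C:7]#[N+:1][O-:8])cc1.C/[CH:9]=[CH:4]/C(F)(F)F>>C[C@@H:9]1[C:7](c2ccc(F)cc2)=[N:1][O:8][C@H:4]1C(F)(F)F`. Here C7-C9 forms and O8-C4 forms. Path 2 is drawn as `Fc1ccc([C:7]#[N+:1][O-:8])cc1.C/[CH:9]=[CH:4]/C(F)(F)F>>C[C@H:9]1[O:8][N:1]=[C:7](c2ccc(F)cc2)[C@@H:4]1C(F)(F)F`. Here C7-C4 forms and O8-C9 forms. The same atoms are involved in each case, and each product holds a five-membered ring of C7, N1, O8, C9 and C4. Two bonds form on each path, C9-C4 drops to a single bond, and C7-N1 drops from a triple to a double bond. The paths differ in which alkene carbon ends up joined to which end of the nitrile oxide.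

The forecaster reasoned that the aryl ring would make C7 the large end of the dipole and that O8 would be the slim end. It reasoned that the trifluoromethyl group would be much larger than the methyl group. Path 2 would then place the aryl ring against the trifluoromethyl group, while path 1 would pair large with small at both ends. The forecaster also argued that the trifluoromethyl group would lower the empty orbital of the alkene. That orbital should have its large lobe on C9, and the forecaster mistakenly took the filled orbital of the dipole to have its large lobe on C7, though in a nitrile oxide that lobe is on the oxygen. The forecaster judged that both arguments would point to path 1. It expected that path 1 would have the lower barrier and that the gap between the paths would be clear.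

Barriers are counted from the separated molecules; unless something else is named they are given in electronic energy, in the gas phase, at ωB97M-V/def2-TZVP//B3LYP-D3(BJ)/def2-SVP.

The blind forecast that path 1 would have the lower barrier does not hold: the barrier in electronic energy above the separated molecules at ωB97M-V/def2-TZVP//B3LYP-D3(BJ)/def2-SVP in the gas phase on path 1, 14.8 kcal/mol, is higher than that on path 2, 13.0 kcal/mol.

As to the size of the separation, the blind forecast of 2.5 kcal/mol for the gap by which path 1 would lie below the other, both barriers taken in electronic energy above the separated molecules at ωB97M-V/def2-TZVP//B3LYP-D3(BJ)/def2-SVP in the gas phase, came out 4.3 kcal/mol too large.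

Each path can now be followed to its saddle point. Bond orders are Wiberg bond orders in the IAO basis, at B3LYP-D3(BJ)/def2-SVP. The optimised structure on path 1 shows 2.19 Å for C7-C9 and 2.28 Å for O8-C4 at the transition state of path 1. In that structure, C7-C9 has covered 32% of the way to its product bond order, and O8-C4 has covered 24% of the way to its product bond order. The corresponding structure on path 2 shows 2.27 Å for C7-C4 and 2.23 Å for O8-C9 at the transition state of path 2. There, C7-C4 has covered 29% of the way to its product bond order, and O8-C9 has covered 27% of the way to its product bond order. Placed along the reaction coordinate, the transition state is early in both paths.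

Path 2 is favoured over path 1, of the paths computed. In numbers, the barrier in electronic energy above the separated molecules at ωB97M-V/def2-TZVP//B3LYP-D3(BJ)/def2-SVP in the gas phase of path 2 lies 1.8 kcal/mol below that of path 1.

The two products can be set beside each other as well. The reaction energy in electronic energy between the separate, relaxed molecules of the two sides at ωB97M-V/def2-TZVP//B3LYP-D3(BJ)/def2-SVP in the gas phase on path 1, -48.9 kcal/mol, and that on path 2, -49.8 kcal/mol, are about the same.

The method used for the geometries supplies a second pair of barriers. The barrier in electronic energy above the separated molecules at B3LYP-D3(BJ)/def2-SVP in the gas phase on path 2, 8.3 kcal/mol, is lower than that on path 1, 10.2 kcal/mol.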